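Student: What does it take to open this little sulfur ring, and how high is the climb?

Tutor: Let us begin with the drawing, `C1COC([C@H:2]2[CH:9]=[CH:8][S:1]2)O1>>C1COC(/[CH:2]=[CH:9]/[CH:8]=[S:1])O1`. The starting molecule holds a four-membered ring of one sulfur and three carbons. C2 is the ring carbon bonded to sulfur that carries a substituent: one hydrogen and a second ring, five-membered, with two oxygen atoms. C8 and C9 are the doubly bonded ring carbons, and each carries one hydrogen. S1 has no substituent of its own, and its ring neighbours are C2 and C8.

Now compare the two sides. S1-C2 breaks, and no pair of atoms that stood apart on the left ends up newly bonded on the right. As drawn, S1-C8 rises to a double bond, C9-C2 rises to a double bond, and C8-C9 drops to a single bond. The oxygen-bearing ring appears unchanged on both sides.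

As drawn, from left to right, this step is a four-electron ring opening of a 2H-thiete.

That leaves some open questions. How long does S1-C2 get at the saddle point? How far has each bond changed there? Does charge shift between the two atoms of the breaking bond? To answer these, we need our measures: by bond order is meant the Wiberg bond order in the IAO basis, by charge the IAO charge, at B3LYP-D3(BJ)/def2-SVP.

Take the length. The optimised path starts with an S1-C2 distance of 1.88 Å at the reactant end of the path and reaches an S1-C2 distance of 2.47 Å at the transition state. The saddle point carries a bond order of 0.58 for S1-C2, and S1-C2 stands at 47% of its change in bond order. Beside it stand a bond order of 1.38 for S1-C8, a bond order of 1.31 for C9-C2 and a bond order of 1.57 for C8-C9. Where does this point lie between the two ends? The transition state is central, and along the path the bonds change in one stage.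

What about the charges on the atoms of the breaking bond? For sulfur, the calculation places 0.09 e on S1 at the reactant end of the path and -0.08 e on S1 at the transition state. Its partner carbon carries -0.16 e on C2 at the reactant end of the path and -0.05 e on C2 at the transition state.

So how high is the climb? Unless something else is named, barriers are counted from the reactant at its lowest located minimum and given in free energy (harmonic, 1 atm), in the gas phase, at ωB97M-V/def2-TZVP//B3LYP-D3(BJ)/def2-SVP. The calculation gives a 27.2 kcal/mol barrier in free energy (harmonic, 1 atm) above the reactant at its lowest located minimum at ωB97M-V/def2-TZVP//B3LYP-D3(BJ)/def2-SVP in the gas phase.

Does a continuum solvent move the barrier? Going from the gas phase to the SMD (solvation model based on density) continuum model of acetonitrile at B3LYP-D3(BJ)/def2-SVP, in electronic energy, moves the barrier, counted from the reactant at its lowest located minimum, by 0.3 kcal/mol: the two values count as about the same.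

And where does the step end? The computed step finishes with a reaction energy of -3.8 kcal/mol in free energy (harmonic, 1 atm) between the reactant and the product, each at its lowest located minimum at ωB97M-V/def2-TZVP//B3LYP-D3(BJ)/def2-SVP in the gas phase.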